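A: In `Fc1c(F)c(F)c([C:2]2=[CH:9][CH2:8][C:5](=[O:3])[CH2:6]2)c(F)c1F>>[O+:3]#[C-:5].Fc1c(F)c(F)c([C:2]([CH:9]=[CH2:8])=[CH2:6])c(F)c1F` two bonds have to break, C8-C5 and C6-C5, and none has to form between atoms that stood apart.

B: Both of those bonds end at C5. What leaves the ring?

A: C5 leaves with O3. It parts from its two ring neighbours, C8 and C6, and keeps its oxygen. The other product is carbon monoxide, `[C-]#[O+]`.

B: And the ring itself?

A: As drawn it has five members: C2, C9, C8, C5 and C6. C9-C2 is its double bond, and the pentafluorophenyl group stands on C2. C6 and C8 are the two methylene carbons on either side of the carbonyl carbon C5. With C5 gone, the ring is open.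

B: What becomes of the other four ring carbons?

A: They make an open chain, running C6, C2, C9, C8. C2-C6 rises to a double bond, C8-C9 rises to a double bond, and C9-C2 drops to a single bond. The chain is the diene `[CH2:8]=[CH:9][C:2](=[CH2:6])c1c(F)c(F)c(F)c(F)c1F`, with the pentafluorophenyl group on C2.

B: Does any hydrogen move?

A: The hydrogens stay where they are: C6 and C8 each keep two, and C9 keeps its one. C6 and C8 end as the methylene ends of the diene.

B: And the carbonyl bond?

A: C5-O3 is a double bond in the ketone and rises to a triple bond in the departing molecule. The aryl ring has the same bonds on both sides as drawn, and its five fluorines stay on it.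

B: So one molecule becomes two. How high is the pass between them?

A: No structure was relaxed in a solvent: each number there rests on single points at the gas-phase geometries and is set against the gas phase; energies are electronic, at B3LYP-D3(BJ)/def2-SVP, the barrier counted from the minimum at the reactant end of the path; 0.5 kcal/mol or less counts as about the same. For the departure of C5 and O3 from the ring the calculation finds a barrier of 54.0 kcal/mol in the gas phase.

A: Acetonitrile raises the barrier by 2.0 kcal/mol in the conductor-like model and raises it by 3.9 kcal/mol in SMD.

A: Toluene raises the barrier by 1.1 kcal/mol in the conductor-like model and raises it by 3.2 kcal/mol in SMD.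

A: In the conductor-like model the barrier comes out 0.9 kcal/mol higher in acetonitrile than in toluene.

B: Charges are IAO charges. The labelled atoms are the five ring carbons C2, C5, C6, C8 and C9 and the carbonyl oxygen O3, and at them C8-C5 and C6-C5 break, C8-C9 and C2-C6 rise to double bonds, C9-C2 drops to a single bond and C5-O3 rises to a triple bond.

A: At the transition state the labelled atoms bear 0.41 e less charge, signs aside, than at the reactant end of the path. In every 100 steps computed alike whose labelled atoms bear over 0.10 e less charge, signs aside, at the transition state, acetonitrile in the conductor-like model lowers the barrier in 31, raises it in 33 and leaves it about the same in 36: this step belongs to the 33 with the higher barrier; in SMD acetonitrile raises this step's barrier.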